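Bonds to make and break in `CC(C)(C)[C:9]#[N+:2][CH-:6]/[CH:8]=[CH:5]/C>>CC(C)(C)[C:9]1=[N:2][CH:6]=[CH:8][C@@H:5]1C`: C9-C5 forms, and no bond breaks outright. C6-C8 rises to a double bond and C8-C5 drops to a single bond. The triple bond at N2 ends up drawn as a double bond. The step drawn here, read from left to right, is a 1,5-electrocyclisation of a C-vinyl nitrile ylide.

Now for who sits where. The reactant is an open chain running C9, N2, C6, C8, C5, so the new bond joins the two ends of that chain. C9 carries the tert-butyl group and is bonded to N2 and to nothing else. C5 carries the methyl group and one hydrogen, and C6 and C8 carry one hydrogen each. The reactant is drawn with a formal plus on N2 and a formal minus on C6. The product is drawn with no formal charges, and it is a five-membered ring. C5 ends up with four single bonds and a defined configuration in the drawing.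

By bond order is meant the Wiberg bond order in the IAO basis, by charge the IAO charge, at B3LYP-D3(BJ)/def2-SVP. Open questions for the saddle point: how long is the forming bond there, and how far has it come? Where do C6-C8, C8-C5 and C6-N2 stand at that point? Does charge at the two chain ends shift? Where between reactant and product does the transition state lie? How high is the climb, and where does the step end?

Start with the forming bond. The optimised structure has C9-C5 measuring 2.44 Å at the transition state, and the path closes with C9-C5 measuring 1.53 Å at the product end of the path. The new bond shows a C9-C5 bond order of 0.31 at the transition state, and C9-C5 has covered 25% of the way to its product bond order. Along the chain, the same structure has a C6-C8 bond order of 1.35, a C8-C5 bond order of 1.54 and a C6-N2 bond order of 1.38.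

Next, the charges at the two chain ends. C9 carries -0.05 e on C9 at the reactant end of the path and then 0.02 e on C9 at the transition state. C5 carries -0.14 e on C5 at the reactant end of the path and then -0.15 e on C5 at the transition state.

Placing the saddle point on the path: this is an early transition state. As for the course of the bond changes, along the path the bonds change in one stage.

Now the energy. For what comes next, unless the sentence names something else, read every energy as enthalpy at ωB97M-V/def2-TZVP on geometries from B3LYP-D3(BJ)/def2-SVP in the gas phase and every barrier as measured from the reactant at its lowest located minimum. The calculation gives a barrier of 8.6 kcal/mol above the reactant at its lowest located minimum, in enthalpy at ωB97M-V/def2-TZVP//B3LYP-D3(BJ)/def2-SVP in the gas phase. The step closes with a reaction energy that comes to -45.1 kcal/mol between the reactant and the product, each at its lowest located minimum, in enthalpy at ωB97M-V/def2-TZVP//B3LYP-D3(BJ)/def2-SVP in the gas phase.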